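`COC(=O)O[C@@H:8]1[CH2:3][N:7](C)[C:5]1=O`

Bonds to account for: C8-C5 and C3-N7 both have to break in `COC(=O)O[C@@H:8]1[CH2:3][N:7](C)[C:5]1=O>>COC(=O)O[CH:8]=[CH2:3].C[N:7]=[C:5]=O`. As drawn, from left to right, this step is a [2+2] cycloreversion of a beta-lactam to an alkene and an isocyanate. The reactant has a four-membered ring of C8, C3, N7 and C5, a cyclic amide with its amide link between N7 and C5. C5 is the carbonyl carbon of that link, and N7 carries a methyl group. C3 is a methylene. C8 is the one stereocentre, carrying a hydrogen and an oxygen that leads on to a methyl carbonate group. No new pair of atoms gets joined here: what is new lies in two bonds already present. Cutting the ring across splits it into two molecules. C8-C3 rises to a double bond, giving the alkene `[CH2:3]=[CH:8]OC(=O)OC`, with the carbonate oxygen on C8 and C3 now a terminal methylene. N7-C5 rises to a double bond, giving the isocyanate `C[N:7]=[C:5]=O`, in which C5 now has two double bonds, one to N7 and one to its oxygen. On geometries from B3LYP-D3(BJ)/def2-SVP throughout: electronic energies in the gas phase, with barriers from the reactant at its lowest located minimum. At B3LYP/def2-SVP this step's barrier is 60.1 kcal/mol, at B3LYP-D3(BJ)/def2-SVP 59.9 kcal/mol: a move by -0.2 kcal/mol. That move has a median of 0.0 kcal/mol in its class (43 steps computed alike) and runs from -0.4 kcal/mol to +0.3 kcal/mol in eight of ten: this step lies inside that span. A small median move, 0.0 kcal/mol: the allowance is what to mind; take the barrier at B3LYP/def2-SVP of a next step computed alike and add the median of its class; the barrier at B3LYP-D3(BJ)/def2-SVP should lie within 0.4 kcal/mol of that: eight of ten or more of the counted steps lay inside. If nothing is added, this step's barrier at B3LYP/def2-SVP is 0.2 kcal/mol off the one at B3LYP-D3(BJ)/def2-SVP; the class's median added gives a sum of 60.1 kcal/mol, 0.2 kcal/mol away: within the allowance. This step is itself among the 43 steps counted.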